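The step is drawn as `C/[N+:6]([CH2-:4])=[CH:3]/[C:1](C)=O.C/[CH:5]=[CH:2]/CC#N>>C[N:6]1[CH2:4][C@@H:5](C)[C@H:2](CC#N)[C@H:3]1[C:1](C)=O`. On the left, C3 carries an acetyl group through C1 and is joined by a double bond to N6, which also carries a methyl group and a formal positive charge. Its other neighbour, C4, is a methylene end with a formal negative charge. In the alkene, C5 carries a methyl group and C2 a cyanomethyl group, whose cyano group stands one carbon away from the reacting atom. The step drawn here, read from left to right, is a 1,3-dipolar cycloaddition of an azomethine ylide to an alkene. Partner A is `[CH2-:4]/[N+:6](C)=[CH:3]\[C:1](C)=O`, which bears C1, C3, C4 and N6, and partner B is `C/[CH:5]=[CH:2]/CC#N`, which bears C2 and C5.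

Two bonds form, C3-C2 and C4-C5, and C2-C5 and C3-N6 each drop to a single bond. The product holds a five-membered ring with one nitrogen atom, and the acetyl, methyl and cyanomethyl groups stay on it as substituents. The ends of partner A differ: C3 bears the acetyl group and C4 bears hydrogens alone. How long are the two new bonds at the transition state, how far has each come, and where does that point lie between reactant and product? Which partner gives electrons, and what does it cost to bend each one into shape?

The optimised transition state has the exo shape, with methyl as the reference group, and the carbonyl group on C3 is s-cis. Bond orders are Wiberg bond orders in the IAO basis and charges are IAO charges, at B3LYP-D3(BJ)/def2-SVP. In this structure, C4-C5 at the transition state, 2.21 Å, is shorter than C3-C2, 2.52 Å. The finished ring has a C3-C2 distance of 1.55 Å at the product end of the path and a C4-C5 distance of 1.54 Å. Turning to bond orders, the bond order of C4-C5 at the transition state, 0.37, is larger than that of C3-C2, 0.23. C3-C2 stands at 24% of its change in bond order at the transition state, and C4-C5 stands at 38% of its change in bond order. Elsewhere in the reacting framework the structure has a bond order of 1.54 for C2-C5, a bond order of 1.15 for C3-C1 and a bond order of 1.33 for C4-N6. The calculation gives a synchronicity of 0.78 at the transition state, and along the path the bonds change in one stage. The transition state is early.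

Now the flow of electrons. Partner A has given up 0.09 e of charge at the transition state, and partner B has taken up 0.09 e of charge at the transition state. Energies enter at this point. The setting, unless another is named: electronic energy, ωB97M-V/def2-TZVP//B3LYP-D3(BJ)/def2-SVP, the gas phase, with a barrier measured from the separated molecules. For the frontier orbitals, the gap from the HOMO of partner B to the LUMO of partner A at B3LYP-D3(BJ)/def2-SVP, 6.1 eV, is larger than the gap from the HOMO of partner A to the LUMO of partner B at B3LYP-D3(BJ)/def2-SVP, 5.0 eV.

What does the bending cost? The electronic distortion energy of partner A at B3LYP-D3(BJ)/def2-SVP in the gas phase, 11.2 kcal/mol, and that of partner B, 11.4 kcal/mol, are about the same. The bent partners meet with an electronic interaction energy of -22.0 kcal/mol between the two distorted partners at the transition state at B3LYP-D3(BJ)/def2-SVP in the gas phase.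

How high is the step, and where does it end? The climb comes out as a 5.3 kcal/mol barrier above the separated molecules, in electronic energy at ωB97M-V/def2-TZVP//B3LYP-D3(BJ)/def2-SVP in the gas phase. The end of the step lies at a reaction energy that comes to -57.0 kcal/mol between the separate, relaxed molecules of the two sides, in electronic energy at ωB97M-V/def2-TZVP//B3LYP-D3(BJ)/def2-SVP in the gas phase.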